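B: How far has the new ring bond come at the top of this step, and how high is that top?

A: Take the step as drawn: `CO[C:6](=[O:9])[N-:3][N+:8]#[C:5]CC(C)C>>CO[c:6]1[o:9][c:5](CC(C)C)[n:8][n:3]1`. As drawn, from left to right, this step is a ring closure of an N-acyl nitrile imine to a 1,3,4-oxadiazole. The ring closes through the carbonyl oxygen of the alkoxycarbonyl group on nitrogen, not through that group's alkoxy oxygen.

B: Walk me through the left side. What is bonded to what?

A: A chain runs from O9 through C6, N3 and N8 to C5. C6 also carries the methoxy group. N3 bears a formal minus charge. N8 bears a formal plus charge and a triple bond to C5, and C5 carries the branched alkyl chain.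

B: And the right side?

A: A five-membered ring of two carbons, two nitrogens and one oxygen, with the methoxy group and the alkyl chain still attached. One bond is drawn as new: C5-O9, which joins the two ends of the chain.

B: Then the questions are plain. How long is C5-O9 at the saddle point? What has happened there to N3-C6, C5-N8 and C6-O9, which are drawn differently on the two sides? Do the charges on the two closing atoms shift?

A: The optimised structure has C5-O9 at 2.24 Å at the transition state, against C5-O9 at 1.38 Å at the product end of the path.

B: How far has that bond come?

A: The bond orders are of Wiberg's kind, in the IAO basis and the charges are IAO charges, at B3LYP-D3(BJ)/def2-SVP. C5-O9 stands at 19% of its change in bond order at the transition state, with C5-O9 with a bond order of 0.23.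

B: And the three ring bonds?

A: The calculation shows N3-C6 with a bond order of 1.21, C5-N8 with a bond order of 2.23 and C6-O9 with a bond order of 1.54.

B: Where does that place the saddle point between the two ends, and does the path break into stages?

A: The saddle point is early, and along the path the bonds change in one stage.

B: Now the charges on the closing atoms.

A: For the carbon, the calculation has C5 with a charge of 0.10 e at the reactant end of the path and C5 with a charge of 0.20 e at the transition state. For the oxygen, it has O9 with a charge of -0.51 e at the reactant end of the path and O9 with a charge of -0.49 e at the transition state.

B: How high is the top, then?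

A: Unless something else is named, barriers are counted from the minimum at the reactant end of the path and given in free energy (low modes after Grimme, 1 atm), in the gas phase, at ωB97M-V/def2-TZVP//B3LYP-D3(BJ)/def2-SVP. With the saddle point and the minima on both sides kept as optimised at B3LYP-D3(BJ)/def2-SVP, the barrier in free energy (low modes after Grimme, 1 atm) above the minimum at the reactant end of the path in the gas phase comes to 10.4 kcal/mol at B3LYP-D3(BJ)/def2-SVP, 10.8 kcal/mol at M06-2X/6-31G(d), 11.8 kcal/mol at M06-2X/def2-TZVP, 9.4 kcal/mol at ωB97X-D/6-311+G(d,p) and 7.9 kcal/mol at ωB97M-V/def2-TZVP.

B: And with a solvent model in place?

A: At B3LYP-D3(BJ)/def2-SVP, in electronic energy, the SMD (solvation model based on density) continuum model of acetonitrile in place of the gas phase moves the barrier, counted from the reactant at its lowest located minimum, by 0.8 kcal/mol: the two values count as about the same.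

B: Where does the step end?

A: The ring closure ends with a reaction energy of -27.7 kcal/mol at ωB97M-V/def2-TZVP//B3LYP-D3(BJ)/def2-SVP in the gas phase, in free energy (low modes after Grimme, 1 atm), between the minima at the two ends of the path.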